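The question is how high the barrier of the step `C[n:8]1[n:3][n:4][c:1](-c2ccc(-c3cccnc3)o2)[n:2]1>>C[N-:8][N+:2]#[C:1]c1ccc(-c2cccnc2)o1.[N:3]#[N:4]` is, and which number "the barrier" stands for. A methyl group sits on N8, and C1 carries a furan ring that bears a pyridine ring. The ring of the reactant has five atoms, four of them nitrogen. N8 is bonded to N2 and N3, and C1 is bonded to N2 and N4. C1-N4 and N8-N3 break in this step. N3 and N4 leave as dinitrogen, while the other product is drawn with a triple bond C1-N2, a formal negative charge on N8 and a formal positive charge on N2. As drawn, from left to right, this step is a loss of dinitrogen from a 2,5-disubstituted tetrazole to a nitrile imine.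

From the structures one would expect the cost to come from giving up the stabilisation of the tetrazole ring and from generating the nitrile imine. The forecaster thought that conjugation with the furan and pyridine rings would ease both the barrier and the product energy a little. The forecaster judged that splitting the ring would need strong heating. The forecaster expected the products to lie above the reactant in electronic energy. It reasoned that the strong triple bond of dinitrogen would partly compensate the lost stabilisation.

For the energies, barriers are counted from the reactant at its lowest located minimum; unless something else is named they are given in electronic energy, in the gas phase, at ωB97M-V/def2-TZVP//B3LYP-D3(BJ)/def2-SVP. The calculation gives a barrier of 51.6 kcal/mol in electronic energy above the reactant at its lowest located minimum at ωB97M-V/def2-TZVP//B3LYP-D3(BJ)/def2-SVP in the gas phase. The blind forecast of 43.0 kcal/mol for the barrier in electronic energy above the reactant at its lowest located minimum at ωB97M-V/def2-TZVP//B3LYP-D3(BJ)/def2-SVP in the gas phase lies 8.6 kcal/mol under the calculated value.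

The kind of energy comes next, starting from that bare electronic value. The first step away from it brings a barrier of 47.8 kcal/mol in electronic energy with zero-point energy above the reactant at its lowest located minimum at ωB97M-V/def2-TZVP//B3LYP-D3(BJ)/def2-SVP in the gas phase. The enthalpy scale has a barrier of 48.5 kcal/mol in enthalpy above the reactant at its lowest located minimum at ωB97M-V/def2-TZVP//B3LYP-D3(BJ)/def2-SVP in the gas phase. Free energy brings a barrier of 46.8 kcal/mol in free energy (harmonic, 1 atm) above the reactant at its lowest located minimum at ωB97M-V/def2-TZVP//B3LYP-D3(BJ)/def2-SVP in the gas phase. Another treatment of the low modes gives a barrier of 47.1 kcal/mol in free energy (low modes after Grimme, 1 atm) above the reactant at its lowest located minimum at ωB97M-V/def2-TZVP//B3LYP-D3(BJ)/def2-SVP in the gas phase. The standard state of a free energy is the reference concentration of dissolved species at which that free energy is stated. The other standard state brings a barrier of 46.8 kcal/mol in free energy (harmonic, 1 M) above the reactant at its lowest located minimum at ωB97M-V/def2-TZVP//B3LYP-D3(BJ)/def2-SVP in the gas phase and a barrier of 47.1 kcal/mol in free energy (low modes after Grimme, 1 M) above the reactant at its lowest located minimum at ωB97M-V/def2-TZVP//B3LYP-D3(BJ)/def2-SVP in the gas phase.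

The level of theory is the next variable. Across the functionals, with the saddle point and the minima on both sides kept as optimised at B3LYP-D3(BJ)/def2-SVP, the barrier in electronic energy above the reactant at its lowest located minimum in the gas phase comes to 43.7 kcal/mol at B3LYP-D3(BJ)/def2-SVP, 50.3 kcal/mol at M06-2X/6-311+G(d,p), 50.0 kcal/mol at PBE0-D3(BJ)/def2-TZVP, 55.3 kcal/mol at ωB97X-D/def2-SVP and 51.6 kcal/mol at ωB97M-V/def2-TZVP. Set against the level of the geometry, going from B3LYP-D3(BJ)/def2-SVP to M06-2X/6-311+G(d,p)//B3LYP-D3(BJ)/def2-SVP, in electronic energy in the gas phase, raises the barrier, counted from the reactant at its lowest located minimum, by 6.6 kcal/mol. Going from B3LYP-D3(BJ)/def2-SVP to PBE0-D3(BJ)/def2-TZVP//B3LYP-D3(BJ)/def2-SVP, in electronic energy in the gas phase, raises the barrier, counted from the reactant at its lowest located minimum, by 6.3 kcal/mol. Going from B3LYP-D3(BJ)/def2-SVP to ωB97X-D/def2-SVP//B3LYP-D3(BJ)/def2-SVP, in electronic energy in the gas phase, raises the barrier, counted from the reactant at its lowest located minimum, by 11.6 kcal/mol.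

The solvent shifts come last. Going from the gas phase to a conductor-like polarizable continuum model of toluene at B3LYP-D3(BJ)/def2-SVP, in electronic energy, raises the barrier, counted from the reactant at its lowest located minimum, by 1.9 kcal/mol, and going from the gas phase to the SMD (solvation model based on density) continuum model of toluene at B3LYP-D3(BJ)/def2-SVP, in electronic energy, raises the barrier, counted from the reactant at its lowest located minimum, by 2.7 kcal/mol. The same two models for the second solvent complete the set: going from the gas phase to a conductor-like polarizable continuum model of acetonitrile at B3LYP-D3(BJ)/def2-SVP, in electronic energy, raises the barrier, counted from the reactant at its lowest located minimum, by 3.4 kcal/mol, and going from the gas phase to the SMD (solvation model based on density) continuum model of acetonitrile at B3LYP-D3(BJ)/def2-SVP, in electronic energy, raises the barrier, counted from the reactant at its lowest located minimum, by 4.5 kcal/mol.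

The step ends on the products. The step has a reaction energy in electronic energy between the minima at the two ends of the path at ωB97M-V/def2-TZVP//B3LYP-D3(BJ)/def2-SVP in the gas phase that comes to 23.8 kcal/mol. The path has a reaction energy in electronic energy between the minima at the two ends of the path at B3LYP-D3(BJ)/def2-SVP in the gas phase that comes to 21.7 kcal/mol. The reaction has a reaction energy in electronic energy between the separate, relaxed molecules of the two sides at ωB97M-V/def2-TZVP//B3LYP-D3(BJ)/def2-SVP in the gas phase that comes to 25.2 kcal/mol. The blind forecast of 14.0 kcal/mol for the reaction energy in electronic energy between the separate, relaxed molecules of the two sides at ωB97M-V/def2-TZVP//B3LYP-D3(BJ)/def2-SVP in the gas phase lies 11.2 kcal/mol under the calculated value.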